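`CC(C)/[CH:2]=[S+:5]/[O-:7].CN(C)C(=O)[C:1]#[CH:9]`

Bonds to make: C2-C1 and O7-C9, in `CC(C)/[CH:2]=[S+:5]/[O-:7].CN(C)C(=O)[C:1]#[CH:9]>>CC(C)[C@H:2]1[S:5][O:7][CH:9]=[C:1]1C(=O)N(C)C`. Bonds to break outright: none, since every pair of atoms joined on the left stays joined on the right. C2-S5 drops to a single bond and C1-C9 drops to a double bond. S5-O7 is drawn single on both sides of the arrow.

Start with the left partner, `CC(C)/[CH:2]=[S+:5]/[O-:7]`. C2 carries one hydrogen and the isopropyl group and is double-bonded to S5. S5 bears the formal plus charge, and O7 hangs on S5 with the formal minus charge. The chain C2, S5, O7 therefore has two ends open for new bonds, C2 and O7.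

The other partner, `CN(C)C(=O)[C:1]#[CH:9]`, is a terminal alkyne. C9 carries the hydrogen and C1 carries the dimethylamide group, and these two triple-bonded carbons are its two ends.

Now the pairing as drawn: C2 goes to C1, the carbon with the dimethylamide group, and O7 goes to C9, the carbon with the hydrogen. Three atoms from one partner and two from the other close a ring. In `CC(C)[C@H:2]1[S:5][O:7][CH:9]=[C:1]1C(=O)N(C)C` that ring has five atoms, in the order C2, S5, O7, C9, C1. S5 now has two single bonds, one to C2 and one to O7, and the formal charges on S5 and O7 are gone. The double bond between C1 and C9 stays inside the ring, and C2 has become a stereocentre bearing the isopropyl group, a hydrogen, S5 and C1.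

The step runs through one saddle point, where the reacting atoms form a ring of five atoms. How high is it?

No structure was relaxed in a solvent: each number there rests on single points at the gas-phase geometries and is set against the gas phase; energies are electronic, at B3LYP-D3(BJ)/def2-SVP, the barrier counted from the complex of the two partners; 0.5 kcal/mol or less counts as about the same. The calculation finds a barrier of 14.7 kcal/mol in the gas phase. The conductor-like model raises the barrier by 1.1 kcal/mol in acetonitrile and raises it by 0.6 kcal/mol in toluene. SMD raises the barrier by 0.7 kcal/mol in acetonitrile and raises it by 0.3 kcal/mol in toluene: the second counts as about the same as in the gas phase. For each solvent the two continuum models, the conductor-like one and SMD, give barriers within 0.5 kcal/mol of each other. Charges are IAO charges. The labelled atoms are C2, S5 and O7 of `CC(C)/[CH:2]=[S+:5]/[O-:7]` and C1 and C9 of `[CH:9]#[C:1]C(=O)N(C)C`: at them C2-C1 and O7-C9 form, C2-S5 drops to a single bond, C1-C9 drops to a double bond, and S5-O7 is drawn single throughout. Signs aside, the labelled atoms bear 0.46 e less charge at the transition state than at the reactant end of the path. In every 100 steps computed alike whose labelled atoms bear over 0.10 e less charge, signs aside, at the transition state, acetonitrile in the conductor-like model lowers the barrier in 31, raises it in 33 and leaves it about the same in 36: this step belongs to the 33 with the higher barrier; in SMD acetonitrile raises this step's barrier. The def2-SVP basis is too small for the bonds of oxidised sulfur. This step's gas-phase barrier is better taken from ωB97M-V/def2-TZVP, which on the same geometries gives 22.6 kcal/mol.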